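In `CC[N+:2](=[CH2:7])[O-:3].CC(C)/[CH:6]=[CH:1]\C>>CC[N:2]1[CH2:7][C@@H:6](C(C)C)[C@@H:1](C)[O:3]1` two bonds have to be made: C7-C6 is one new bond, O3-C1 the other. C7-N2 drops to a single bond, and C6-C1 drops to a single bond. N2 ends up joined to C7 and O3, C7 to C6, C6 to C1 and C1 to O3, so the product holds a ring of five atoms. The step drawn here, read from left to right, is a 1,3-dipolar cycloaddition of a nitrone to an alkene.

Where do the structures along this step come from? The saddle point and the minima on both sides were optimised at B3LYP-D3(BJ)/def2-SVP in gas phase. At the saddle point the reacting atoms form a ring of five atoms, and its shape is endo. Every other level named below is a single point on those geometries.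

How high is the barrier, what is the reaction energy, and how far do the two differ from level to level? Unless the sentence names something else, read every energy as electronic energy at B3LYP-D3(BJ)/def2-SVP in the gas phase and every barrier as measured from the separated molecules. The calculation gives a 9.9 kcal/mol barrier at B3LYP-D3(BJ)/def2-SVP in the gas phase, in electronic energy, above the separated molecules. Beside it stands a reaction energy of -30.2 kcal/mol at B3LYP-D3(BJ)/def2-SVP in the gas phase, in electronic energy, between the separate, relaxed molecules of the two sides.

What does the dispersion term contribute to that barrier? At B3LYP-D3(BJ)/def2-SVP, in electronic energy, the D3(BJ) dispersion term lowers the barrier, counted from the separated molecules, by 9.4 kcal/mol.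

What stands when the dispersion term is left out and the basis set is kept? This single point yields a 19.3 kcal/mol barrier at B3LYP/def2-SVP//B3LYP-D3(BJ)/def2-SVP in the gas phase, in electronic energy, above the separated molecules. The two sides of the step are then set apart by a reaction energy of -22.8 kcal/mol at B3LYP/def2-SVP//B3LYP-D3(BJ)/def2-SVP in the gas phase, in electronic energy, between the separate, relaxed molecules of the two sides.

And with another basis set, the dispersion term still left out? Here the calculation arrives at an 18.9 kcal/mol barrier at B3LYP/6-31G(d)//B3LYP-D3(BJ)/def2-SVP in the gas phase, in electronic energy, above the separated molecules. With it comes a reaction energy of -24.4 kcal/mol at B3LYP/6-31G(d)//B3LYP-D3(BJ)/def2-SVP in the gas phase, in electronic energy, between the separate, relaxed molecules of the two sides. From B3LYP-D3(BJ)/def2-SVP to B3LYP/6-31G(d)//B3LYP-D3(BJ)/def2-SVP the barrier, counted from the separated molecules, rises by 9.0 kcal/mol; both barriers are in electronic energy in the gas phase.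

What number comes from another functional, keeping a dispersion term and the basis set of the geometry's own level? This single point returns a 9.0 kcal/mol barrier at PBE0-D3(BJ)/def2-SVP//B3LYP-D3(BJ)/def2-SVP in the gas phase, in electronic energy, above the separated molecules. Its counterpart for the whole step is a reaction energy of -37.1 kcal/mol at PBE0-D3(BJ)/def2-SVP//B3LYP-D3(BJ)/def2-SVP in the gas phase, in electronic energy, between the separate, relaxed molecules of the two sides. From B3LYP-D3(BJ)/def2-SVP to PBE0-D3(BJ)/def2-SVP//B3LYP-D3(BJ)/def2-SVP the barrier, counted from the separated molecules, moves by 0.9 kcal/mol: the two values count as about the same; both barriers are in electronic energy in the gas phase.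

Two levels remain, one further functional on two further basis sets. What does the first of these basis sets give? The answer is a 15.1 kcal/mol barrier at ωB97X-D/6-311+G(d,p)//B3LYP-D3(BJ)/def2-SVP in the gas phase, in electronic energy, above the separated molecules, and for the whole step a reaction energy of -32.8 kcal/mol at ωB97X-D/6-311+G(d,p)//B3LYP-D3(BJ)/def2-SVP in the gas phase, in electronic energy, between the separate, relaxed molecules of the two sides. From B3LYP-D3(BJ)/def2-SVP to ωB97X-D/6-311+G(d,p)//B3LYP-D3(BJ)/def2-SVP the barrier, counted from the separated molecules, rises by 5.2 kcal/mol; both barriers are in electronic energy in the gas phase.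

And the second basis set? The computed values are a 17.0 kcal/mol barrier at ωB97X-D/def2-TZVP//B3LYP-D3(BJ)/def2-SVP in the gas phase, in electronic energy, above the separated molecules and a reaction energy of -31.2 kcal/mol at ωB97X-D/def2-TZVP//B3LYP-D3(BJ)/def2-SVP in the gas phase, in electronic energy, between the separate, relaxed molecules of the two sides. From B3LYP-D3(BJ)/def2-SVP to ωB97X-D/def2-TZVP//B3LYP-D3(BJ)/def2-SVP the barrier, counted from the separated molecules, rises by 7.1 kcal/mol; both barriers are in electronic energy in the gas phase.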